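A: Start with the amino member, `C[C:9](=O)[N:6](C)C[C:5](N)=[O:8]>>C[C:9](=O)[O:8][C:5]1(N)C[N:6]1C`. C5 is a carbonyl carbon with O8 on it, one methylene group away from N6, and N6 carries the acetyl carbon C9.
B: Which bonds have to change?
A: N6-C5 forms and closes a three-membered ring. C9-O8 forms, N6-C9 breaks, and C5-O8 drops to a single bond. The four reacting atoms make a ring of four at the transition state.
B: And the methyl member?
A: It is `C[C:9](=O)[N:6](C)C[C:5](C)=[O:8]>>C[C:9](=O)[O:8][C:5]1(C)C[N:6]1C`. The one change is the group on C5, an atom that gains a bond and that also carries O8.
B: What would one expect from the structures alone?
A: The forecaster reasoned that the amino group would push electron density onto O8. The attack of O8 on C9 should then start more readily. The forecaster thought that C5 would become cation-like on the way, and that an amino group should steady such a centre. It reasoned that the weaker pull of an amide carbon on N6 would count for little. The amino member was expected to pass the saddle point with the smaller climb.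
B: Then the energies.
A: As a convention, energies are given in electronic energy at ωB97M-V/def2-TZVP//B3LYP-D3(BJ)/def2-SVP in the gas phase, unless something else is named, and a barrier is counted from the minimum at the reactant end of the path. On the order of the two barriers: the blind forecast that the amino member would have the lower barrier does not hold: the barrier in electronic energy above the minimum at the reactant end of the path at ωB97M-V/def2-TZVP//B3LYP-D3(BJ)/def2-SVP in the gas phase for the methyl member, 59.1 kcal/mol, is lower than that for the amino member, 68.5 kcal/mol.
B: How wide is the gap?
A: The calculation gives that the barrier in electronic energy above the minimum at the reactant end of the path at ωB97M-V/def2-TZVP//B3LYP-D3(BJ)/def2-SVP in the gas phase of the amino member lies 9.4 kcal/mol above that of the methyl member. On its size: the blind forecast of 6.0 kcal/mol for the gap by which the amino member would lie below the other, both barriers taken in electronic energy above the minimum at the reactant end of the path at ωB97M-V/def2-TZVP//B3LYP-D3(BJ)/def2-SVP in the gas phase, came out 15.4 kcal/mol too large.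
B: The group stands on C5. What does N6-C5 look like at each saddle point?
A: For what follows, bond orders are Wiberg bond orders in the IAO basis, at B3LYP-D3(BJ)/def2-SVP. In the computed geometries N6-C5 at the transition state of the amino member, 1.71 Å, is longer than that bond at the transition state of the methyl member, 1.56 Å, and the share of its change in bond order that N6-C5 has made at the transition state of the amino member, 57%, is smaller than that at the transition state of the methyl member, 74%.
B: O8 is the other atom next to the change. What about C9-O8?
A: The calculation gives that C9-O8 at the transition state of the amino member, 1.61 Å, is shorter than that bond at the transition state of the methyl member, 1.85 Å, and the share of its change in bond order that C9-O8 has made at the transition state of the amino member, 56%, is larger than that at the transition state of the methyl member, 37%.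
B: And the amide bond N6-C9?
A: There the calculation finds that N6-C9 at the transition state of the methyl member, 1.67 Å, is shorter than that bond at the transition state of the amino member, 1.79 Å, and the share of its change in bond order that N6-C9 has made at the transition state of the methyl member, 46%, is smaller than that at the transition state of the amino member, 57%.
B: How do the bonds stand within each member?
A: By the computed bond orders, at the transition state of the methyl member, C9-O8 is less advanced than N6-C5, and at the transition state of the methyl member, N6-C9 is less advanced than N6-C5. By the same count, at the transition state of the amino member, N6-C5 and N6-C9 are about equally far along, and at the transition state of the amino member, N6-C9 and C9-O8 are about equally far along.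
B: Where does each step end?
A: The calculation gives that the reaction energy in electronic energy between the minima at the two ends of the path at ωB97M-V/def2-TZVP//B3LYP-D3(BJ)/def2-SVP in the gas phase for the amino member, 35.7 kcal/mol, is higher than that for the methyl member, 22.0 kcal/mol.
B: Does the N6-C5 distance at the transition state go along with the barrier here?
A: In this pair the lower barrier in electronic energy above the minimum at the reactant end of the path at ωB97M-V/def2-TZVP//B3LYP-D3(BJ)/def2-SVP in the gas phase goes with the shorter N6-C5 distance at the transition state.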